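Student: Which bonds have to be made and broken in this step, and what is each molecule on its two sides: `COC(=O)[C@@:2]12[N:9]=[N:6][C@@H:5]([N:11]=[N:1]1)[C:8](C)=[C:3]2SC>>COC(=O)[c:2]1[n:9][n:6][cH:5][c:8](C)[c:3]1SC.[N:11]#[N:1]`?

Tutor: Two bonds have to break, C2-N1 and N11-C5, and what has to be made is a third bond between N1 and N11 and a new set of ring bonds among the six ring atoms of the product. The step drawn here, read from left to right, is a retro-Diels-Alder loss of dinitrogen from the bicyclic adduct of an azine and an alkyne. The reactant is a single molecule with two bridgehead atoms, C2 and C5, joined by three bridges of two atoms each. One bridge is N9 and N6, one is N1 and N11, and one is C3 and C8; each of these three pairs is joined by a double bond. Any two of the bridges make up a six-membered ring with the bridgeheads. C2 bears the methyl ester group through its carbonyl carbon, and C5 bears a hydrogen. C3 carries a methylthio group through sulfur, and C8 carries a methyl group. Both C2 and C5 are drawn with a defined configuration. On the product side stand two molecules. One is dinitrogen, N1 and N11 alone, joined by a triple bond. The other is a six-membered ring running C2, N9, N6, C5, C8, C3 and back to C2: four carbons and two adjacent nitrogens, with C2 and C5 opposite each other. The configuration marks at C2 and C5 are absent from this ring, whose six bonds are drawn alike.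

The comparison is of electronic energies in the gas phase; both levels are run on one set of geometries, from B3LYP-D3(BJ)/def2-SVP; reaction energies are differences between the separate, relaxed molecules of the two sides. This step's reaction energy is -58.7 kcal/mol at B3LYP-D3(BJ)/def2-SVP and -63.7 kcal/mol at B3LYP-D3(BJ)/def2-TZVP, a shift of -5.0 kcal/mol. Within the class, over 44 counted steps, the median shift is -4.2 kcal/mol, with eight of ten between -4.5 kcal/mol and -4.0 kcal/mol; this step, one of those counted, lies under that span. For a further step of this class, take 4.2 kcal/mol off the value at B3LYP-D3(BJ)/def2-SVP, and the result estimates its reaction energy at B3LYP-D3(BJ)/def2-TZVP, give or take 0.3 kcal/mol, as far as that span reaches from the median; it is the shift's spread that the margin measures: how near either level comes to the true value is another matter. For this step the rule yields -58.7 kcal/mol less 4.2 kcal/mol, that is -62.9 kcal/mol; at B3LYP-D3(BJ)/def2-TZVP the calculation gives -63.7 kcal/mol; 0.8 kcal/mol apart, outside the margin.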